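In `C[C:1](Cl)=[C:9]=O.FC(F)[CH:6]=[O:5]>>C[C@@:1]1(Cl)[C:9](=O)[O:5][C@H:6]1C(F)F`, C1 carries a methyl group and a chlorine atom and is joined by a double bond to C9, the central carbon of a ketene, whose other double bond goes to the terminal oxygen. The partner is an aldehyde: its carbonyl carbon C6 carries one hydrogen and a difluoromethyl group, and its carbonyl oxygen is O5. C1 bears no hydrogen, whereas C6 bears one; the chlorine atom stands on C1 itself, and the two fluorine atoms stand on the carbon next to C6. Two bonds form between the molecules: C1-C6 links the substituted end of the ketene to the aldehyde carbon, and C9-O5 links the central ketene carbon to the aldehyde oxygen. C1-C9 drops to a single bond, and C6-O5 drops to a single bond. The product contains a new four-membered ring of three carbon atoms and one oxygen atom. In it, C9 is the carbonyl carbon of a cyclic ester, and C1 and C6 are each joined by single bonds to four neighbours and drawn as stereocentres.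

43 reactions that we have computed ourselves make up a card (a summary in numbers, counted over reactions of one class) of this reaction's class: each is, as drawn, a [2+2] cycloaddition of a ketene with a carbonyl compound to a beta-lactone; without exception they pair dichloroketene, or a ketene with a methyl group and a further group on its end carbon, with an aliphatic aldehyde. Electronic energies throughout, at ωB97M-V/def2-TZVP//B3LYP-D3(BJ)/def2-SVP in the gas phase; barriers are measured from the separated molecules. The card's barriers have a median of 20.5 kcal/mol; eight of ten lie between 14.8 kcal/mol and 26.1 kcal/mol. The card's test on itself: each member is left out in turn and given the median of the others; the mean absolute error is 3.4 kcal/mol, and 37% of the estimates lie within two kcal/mol. Made without this reaction, the estimate is 20.5 kcal/mol. This reaction's barrier from the calculation itself is 20.1 kcal/mol. This barrier lies inside the span in which eight of ten of the card's barriers lie. The estimate stands 0.4 kcal/mol too high, which is smaller than the 3.4 kcal/mol that the card errs by on the mean. At the saddle point, for C1-C6 eight of ten of the card's reactions have 2.11 Å to 2.60 Å, the card estimates 2.39 Å, and the calculation gives 2.13 Å; for C9-O5 eight of ten of the card's reactions have 1.58 Å to 2.08 Å, the card estimates 1.86 Å, and the calculation gives 2.06 Å.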